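`C[c:7]1[cH:4][cH:2]c(=O)o[cH:3]1.O=[N+]([O-])c1ccc([C:5]#[CH:9])cc1`

I start with what gets joined to what. Two bonds have to be made, C2-C5 and C3-C9, and none of the drawn bonds has to break outright: `C[c:7]1[cH:4][cH:2]c(=O)o[cH:3]1.O=[N+]([O-])c1ccc([C:5]#[CH:9])cc1>>C[C:7]1=[CH:4][C@H:2]2C(=O)O[C@@H:3]1[CH:9]=[C:5]2c1ccc([N+](=O)[O-])cc1`. As drawn, from left to right, this step is a Diels-Alder reaction of a 2-pyrone with an alkyne.

The pyrone is a ring of six atoms, five carbons and one oxygen, with a carbonyl group beside the ring oxygen. It carries a methyl group on C7. In the ring, C2 is bonded to the carbonyl carbon and to C4, and C3 is bonded to the ring oxygen and to C7. The alkyne has C5, which carries the nitrophenyl ring, and C9, which carries a hydrogen. So C5 ends up on C2, next to the carbonyl carbon, and C9 ends up on C3, next to the ring oxygen. Around the new bonds, C4-C7 rises to a double bond, and C2-C4 and C7-C3 each drops to a single bond. C5-C9 goes from a triple bond to a double bond. The ester group ends as a bridge between C2 and C3, and the nitro group and the methyl group stay as drawn.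

For the numbers that come now, energies are given in electronic energy at B3LYP-D3(BJ)/def2-SVP in the gas phase, unless something else is named, and a barrier is counted from the complex of the two partners. Likewise, the bond orders are of Wiberg's kind, in the IAO basis and the charges are IAO charges.

The atom pairs to look at are C2 with C5 and C3 with C9. At 1% of the stretch of the path in which the bonds change the electronic energy at B3LYP-D3(BJ)/def2-SVP in the gas phase is 12.2 kcal/mol above the complex of the two partners, with C2-C5 at 2.88 Å (bond order 0.03), C3-C9 at 2.45 Å (0.08).

Where does the transition state lie on that stretch? The transition state lies at 31% of the stretch of the path in which the bonds change. The saddle point stands at a 23.2 kcal/mol barrier in electronic energy above the complex of the two partners at B3LYP-D3(BJ)/def2-SVP in the gas phase. Beside it stands a 27.8 kcal/mol barrier in electronic energy above the complex of the two partners at ωB97M-V/def2-TZVP//B3LYP-D3(BJ)/def2-SVP in the gas phase.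

Do C2-C5 and C3-C9 change together or one after the other? Along the path C3-C9 changes before C2-C5. Per bond, C3-C9 reaches half of its change at 32% of the stretch of the path in which the bonds change, and C2-C5 reaches half of its change at 63% of that stretch.

How far have the two forming bonds come at the transition state? The two forming bonds have made 33% of their change in bond order at the transition state, on average: by that measure (under 40% early, over 60% late) it is early; where it lies on the way, in per cent of the stretch, is another measure. Which of the two has come further there? At the transition state, C3-C9 is further along than C2-C5. Along the path the bonds change in one stage.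

The same atom pairs, C2 with C5 and C3 with C9, are the ones to look at once more. At 98% of the stretch of the path in which the bonds change the electronic energy at B3LYP-D3(BJ)/def2-SVP in the gas phase is 16.0 kcal/mol below the complex of the two partners, with C2-C5 at 1.65 Å (bond order 0.88), C3-C9 at 1.54 Å (0.97). The point at 98% of that stretch is not the path's end: its energy stands 15.4 kcal/mol above the minimum at the product end of the path. The step has a reaction energy of -31.4 kcal/mol in electronic energy between the minima at the two ends of the path at B3LYP-D3(BJ)/def2-SVP in the gas phase.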